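Difluoromethyl member: `FC(F)[C:1]1=[CH:9][C@@H:3](c2ccccc2)[N:7]=[N:4][CH2:2]1>>FC(F)[C:1](/[CH:9]=[CH:3]\c1ccccc1)=[CH2:2].[N:7]#[N:4]`

Methoxycarbonyloxy member: `COC(=O)O[C:1]1=[CH:9][C@H:3](c2ccccc2)[N:7]=[N:4][CH2:2]1>>COC(=O)O[C:1](/[CH:9]=[CH:3]\c1ccccc1)=[CH2:2].[N:7]#[N:4]`

One class holds both reactions shown: taken from left to right as drawn, either one is a retro-Diels-Alder loss of dinitrogen from a 3,6-dihydropyridazine to a diene.

The single change between the two structures is the group on C1: in the difluoromethyl member a carbon bearing two fluorines and a hydrogen, in the methoxycarbonyloxy member an oxygen leading to a carbonyl carbon with a methoxy group. The left-hand side of each reaction is one molecule, a six-membered ring of C1, C9, C3, N7, N4 and C2. The right-hand side is two molecules: an open-chain diene and dinitrogen. Same bond changes in both members. C3-N7 breaks and C2-N4 breaks, so the ring opens and N4 and N7 stand as a molecule of their own. The right-hand side has no bond between atoms that were unbonded on the left; its new features are changes of bond order. C3-C9 rises to a double bond, C1-C2 rises to a double bond, N4-N7 rises to a triple bond, and C9-C1 drops to a single bond. That makes C2 the methylene end of the diene and C3 its other end. Position of the group: on the left it sits on C1, an atom whose own bonds change, and C1 is bonded to C2, the carbon of the breaking bond C2-N4. C3, the carbon of C3-N7, lies two bonds from C1, through C9. On the right the group sits on the diene carbon C1, at the double bond C1-C2 and the single bond C9-C1.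

Either member's reaction energy is a difference between the separate, relaxed molecules of the two sides: right-hand side less left-hand side; neither the level nor the medium changes: each number is a reaction energy at B3LYP-D3(BJ)/def2-SVP in the gas phase; the same structures, optimised at B3LYP-D3(BJ)/def2-SVP, are used for both kinds of energy, and the harmonic frequencies come from that level; reaction energies are ranked with their signs, the more negative being the lower, and not ranked at 1.0 kcal/mol or less apart; the conditions behind a free energy are an ideal gas at 1 atm for each molecule, and 298.15 K; one molecule ends as two in both reactions: translation and rotation are gained at the cost of vibration, a gain of entropy that the free energy counts and the electronic energy does not.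

Taken in electronic energy, the reaction energy is -30.2 kcal/mol in the difluoromethyl member's case and -32.3 kcal/mol in the methoxycarbonyloxy member's; the difference comes to 2.1 kcal/mol, and the lower value belongs to the methoxycarbonyloxy member.

In free energy the difluoromethyl member shows a reaction energy of -44.9 kcal/mol, the methoxycarbonyloxy member one of -47.0 kcal/mol: the methoxycarbonyloxy member is lower in reaction energy by 2.1 kcal/mol.

The difference, the methoxycarbonyloxy member's reaction energy less the difluoromethyl member's, is itself a reaction energy: that of a formal exchange, the methoxycarbonyloxy member's reaction run forwards and the difluoromethyl member's run backwards.

The shifts from electronic energy to free energy are -14.7 kcal/mol (the difluoromethyl member) and -14.7 kcal/mol (the methoxycarbonyloxy member); the difference is -2.1 kcal/mol both times: unchanged to the tenth.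

In this class, where 315 pairs of 253 reactions are counted, signs aside, the median is 14.8 kcal/mol for a reaction energy's shift and 0.4 kcal/mol for a difference's change, and 0.8 kcal/mol bounds the change in eight pairs out of ten; a lower member is named in electronic energy in 240 pairs; in free energy that member stays lower in 216, gives way in none, and the call is too close in 24; this pair is part of that count.

For a pair of the class that was not counted, estimate the difference in free energy by the one in electronic energy; eight times out of ten the two lie within 0.8 kcal/mol; of the 240 ranked pairs the ranking survives in 216; single reaction energies are shifted at least twice as much, 14.8 kcal/mol against 0.4 kcal/mol in the median; the counts compare one setting with the other and give no verdict on the harmonic treatment.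

In this pair the difference is the same to the tenth at both settings, within the rule's 0.8 kcal/mol; the ranking is the same both times: the methoxycarbonyloxy member lies lower in electronic energy and in free energy.

How often such an estimate holds was counted on some computed cases of the class; for further cases it may hold less often.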